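`O1[C@H]([C@H:1](c2ccccc2)[N:4]([C:5]1(C)C)[C:2](=[O:6])[CH3:3])C(OC[C@H]1[C@H]2OC(C)(O[C@H]2[C@H](O1)n1c2c(nc1)c(O)nc(NC(C(C)C)=O)n2)C)=O`

A fused bicyclic purine, a six-membered ring sharing an edge with a five-membered ring and carrying an acylated amino group and a hydroxyl group, is joined through a ring nitrogen to a five-membered sugar ring. That sugar ring shares an edge with a five-membered dioxolane ring bearing two methyl groups, and its exocyclic methylene leads through an ester to a five-membered oxazolidine ring, which holds a phenyl ring on C1. The whole structure is this: `O1[C@H]([C@H:1](c2ccccc2)[N:4]([C:5]1(C)C)[C:2](=[O:6])[CH3:3])C(OC[C@H]1[C@H]2OC(C)(O[C@H]2[C@H](O1)n1c2c(nc1)c(O)nc(NC(C(C)C)=O)n2)C)=O`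

The moving part sits on the oxazolidine ring: N4 bears an acetyl group, in which C2 is bonded to O6 and to the methyl carbon C3, and the axis is C2-N4. The step is a turn around the carbon-nitrogen bond of a tertiary amide. N4 has C5 on one flank, with two methyl groups and the ring oxygen, and C1 on the other, with the phenyl ring and a hydrogen. Both geometries and energies were obtained with OrbMol v2, a neural network potential.

The forecaster began with the two flanks of N4, the fully substituted C5 and the benzylic methine C1, and judged the starting rotamer to be the low-energy form, with the small O6 facing C5 and the acetyl methyl lying beside the less crowded C1. The end rotamer, it reasoned, pushed that methyl into the pair of methyl groups on C5, so it had to lie higher, and the climb was to be counted from the favoured side. It took a plain tertiary amide in the gas phase as the reference, where rotation breaks the conjugation of the nitrogen lone pair with the carbonyl. Three features then brought the barrier below that reference: the ring oxygen on C5 withdrew electron density and made N4 a weaker donor, crowding around N4 already strained the starting amide, and rotation relieved part of the clash between the acetyl group and its neighbours, although the methyl still had to pass the ring substituents. The remote nucleoside portion was set aside as of little weight. At the saddle it pictured the lone pair at right angles to the carbonyl system, N4 pyramidalized, and C2-N4 stretched toward a single bond.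

Where do the flanks of N4 stand against O6? At the outset C5 stands on the side of O6, and at the finish C1 does. How does the turn run through the torsions? The torsion O6-C2-N4-C1 moves from about 160° at the outset to 66° at the top and to about -10° at the finish. The torsion O6-C2-N4-C5 passes from about 5° at the outset to -56° at the top and to about -160° at the finish. At the top both groups on N4 lean toward O6, one on each face of the carbonyl plane. What happens along the axis? C2-N4 passes from 1.37 Å at the outset to 1.44 Å at the top and to 1.37 Å at the finish. For the axis at the saddle point the guess, 1.44 Å, equals what was computed. What happens at the nitrogen and in the rest of the acetyl group? The angle sum at N4 reads about 335° at the top, against 354° at the outset and 354° at the finish. C2-O6 reads 1.20 Å at the top, against 1.22 Å at the outset and 1.22 Å at the finish. C2-C3 passes from 1.51 Å through 1.50 Å at the top to 1.51 Å. The potential imitates ωB97M-V with def2-TZVPD. The energies now follow, read from that same path.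

Counting starts at the first minimum, in gas-phase electronic energy, unless said otherwise. The climb from the outset to the top costs a barrier of 12.1 kcal/mol in electronic energy. A single starting conformer underlies the barrier. The guess for the barrier in electronic energy, 14.5 kcal/mol, lay 2.4 kcal/mol too high. The same climb takes a barrier of 12.2 kcal/mol in free energy at 298 K, low modes treated after Grimme. Does the end rotamer lie higher than the start, as the forecast held? The end lies at 0.5 kcal/mol in electronic energy against the start, which counts as level. In free energy at 298 K, end minus start is 0.9 kcal/mol. Only one of the two paths over the top was computed.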